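`C[Si](C)(C)Oc1cccc[c:1]1-[c:5]1[n:8][o:9][c:4](=O)[o:3]1`

The question is how high the barrier of the step below comes out at three levels of theory, and what each level gives for the reaction energy.

The reactant holds a five-membered ring of two carbons, two oxygens and one nitrogen, and a six-membered aromatic carbon ring joined to it by a single bond. In the five-membered ring, C5 is bonded to N8 and O3, O9 links N8 to C4, and C4 carries a carbonyl oxygen outside the ring. C5 bears the six-membered ring through C1. The ring carbon next to C1 carries an oxygen, and that oxygen bears a silicon with three methyl groups.

The step as drawn is `C[Si](C)(C)Oc1cccc[c:1]1-[c:5]1[n:8][o:9][c:4](=O)[o:3]1>>C[Si](C)(C)Oc1cccc[c:1]1[N:8]=[C:5]=[O:3].O=[C:4]=[O:9]`. As drawn, from left to right, this step is a loss of carbon dioxide from a dioxazolone to an isocyanate (the Lossen type).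

Reading the two sides, one bond forms and three break: C1-N8 forms, while C1-C5, N8-O9 and C4-O3 break. The six-membered ring ends up on N8, C5 stands between N8 and O3 in the isocyanate, and C4 leaves with O9 as carbon dioxide. What does it cost to reach the saddle point of this change, and how far does that number differ from level to level?

The saddle point and the minima on both sides were optimised at B3LYP-D3(BJ)/def2-SVP, and each other level here is a single point on those geometries. Unless something else is named, an energy here is an electronic energy at B3LYP-D3(BJ)/def2-SVP in the gas phase, and a barrier is counted from the minimum at the reactant end of the path. For this step, the calculation finds a 38.1 kcal/mol barrier in electronic energy above the minimum at the reactant end of the path at B3LYP-D3(BJ)/def2-SVP in the gas phase. Between the two ends, the optimised structures give a reaction energy of -48.5 kcal/mol in electronic energy between the minima at the two ends of the path at B3LYP-D3(BJ)/def2-SVP in the gas phase.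

What does B3LYP/def2-SVP, which shares its basis set with the geometry's level, give for this saddle point? On those geometries it comes to a 39.1 kcal/mol barrier in electronic energy above the minimum at the reactant end of the path at B3LYP/def2-SVP//B3LYP-D3(BJ)/def2-SVP in the gas phase. For the two ends of the path, the figure is a reaction energy of -49.7 kcal/mol in electronic energy between the minima at the two ends of the path at B3LYP/def2-SVP//B3LYP-D3(BJ)/def2-SVP in the gas phase.

And M06-2X/6-311+G(d,p), with another functional and another basis set? On the same geometries it yields a 44.4 kcal/mol barrier in electronic energy above the minimum at the reactant end of the path at M06-2X/6-311+G(d,p)//B3LYP-D3(BJ)/def2-SVP in the gas phase. The two ends of the path then stand at a reaction energy of -47.2 kcal/mol in electronic energy between the minima at the two ends of the path at M06-2X/6-311+G(d,p)//B3LYP-D3(BJ)/def2-SVP in the gas phase. In electronic energy in the gas phase, the change from B3LYP-D3(BJ)/def2-SVP to M06-2X/6-311+G(d,p)//B3LYP-D3(BJ)/def2-SVP raises the barrier, counted from the minimum at the reactant end of the path, by 6.3 kcal/mol.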